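`C[S@:9](=[O:3])[S:5][CH2:4]c1ccccc1Cl`

A methyl group sits on S9 and a chlorinated benzene ring sits on C4 in the reaction `C[S@:9](=[O:3])[S:5][CH2:4]c1ccccc1Cl>>C[S:9][OH:3].Clc1ccccc1[CH:4]=[S:5]`.

The step drawn here, read from left to right, is a syn elimination of a thiosulfinate over five centres, giving a thiocarbonyl compound and a sulfenic acid.

What is the molecule on the left? The thiosulfinate `C[S@:9](=[O:3])[S:5][CH2:4]c1ccccc1Cl` has two sulfur atoms bonded to each other. S9 carries the methyl group and a double bond to O3, and it is drawn as a stereocentre. S5 links S9 to C4. C4 is a methylene carbon bearing H4, a second hydrogen and the ring, whose chlorine stands on the ring carbon next to the point of attachment.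

What stands on the right? There are two molecules. The sulfenic acid `C[S:9][OH:3]` has the methyl group on S9, with S9 bound to O3 and O3 bound to the former H4. The thiocarbonyl compound `[S:5]=[CH:4]c1ccccc1Cl` has a double bond between C4 and S5, and C4 bears the chlorinated ring and one hydrogen.

Which bonds differ between the two sides? H4-O3 forms. H4-C4 breaks, and S5-S9 breaks. H4 passes from C4 to O3. C4-S5 rises to a double bond, and S9-O3 drops to a single bond.

The geometries come from B3LYP-D3(BJ)/def2-SVP and stay the same at both levels; reaction energies are differences between the separate, relaxed molecules of the two sides; electronic energies in the gas phase are used throughout.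

This step's reaction energy reads 19.5 kcal/mol at M06-2X/def2-TZVP and 21.3 kcal/mol at ωB97M-V/def2-TZVP: a shift of +1.8 kcal/mol.

In this class, with 83 steps counted, the median shift is +1.5 kcal/mol and eight of ten fall between +0.9 kcal/mol and +2.0 kcal/mol; this step, one of those counted, lies inside that span.

Given a further step of the class, the estimate of the reaction energy at ωB97M-V/def2-TZVP is the value at M06-2X/def2-TZVP plus 1.5 kcal/mol; 0.6 kcal/mol is the margin (how far that span reaches from its median); what the margin covers is the shift's spread among the counted steps, not the error of either level.

For this step the rule yields 19.5 kcal/mol plus 1.5 kcal/mol, that is 21.0 kcal/mol; at ωB97M-V/def2-TZVP the calculation gives 21.3 kcal/mol, 0.3 kcal/mol away, inside the margin.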